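How far along its path does the saddle point of this step lie, and does the step go with the others of its class?

Let us take it patiently, and start with what sits on the reacting atoms in the drawing: `C[CH:3]=[N+:4]=[N-:5].C[C:8](C1CC1)=[S:1]>>C[C@H:3]1[N:4]=[N:5][C@:8](C)(C2CC2)[S:1]1`. C3 carries a methyl group and one hydrogen, and its remaining neighbour is N4. C8 carries a methyl group and a cyclopropyl group, and its remaining neighbour is S1. N4 bears nothing but its two chain neighbours, C3 and N5, and N5 and S1 are the ends of their molecules, with no group on either. The cyclopropyl group is a ring of three carbons, attached through one of them.

As drawn, from left to right, this step is a 1,3-dipolar cycloaddition of a diazo compound to a thiocarbonyl group.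

Now look at each molecule in turn. The diazo compound, `C[CH:3]=[N+:4]=[N-:5]`, is diazoethane. Its three reacting atoms form a chain, C3, N4 and N5, drawn with two double bonds, a formal plus charge on N4 and a formal minus charge on N5. The other partner, `C[C:8](C1CC1)=[S:1]`, is a thioketone, and its double bond joins C8 to S1.

Next, see what has to happen to reach the product, `C[C@H:3]1[N:4]=[N:5][C@:8](C)(C2CC2)[S:1]1`. Two bonds form. C3-S1 forms between the diazo carbon and the sulfur, and N5-C8 forms between the end nitrogen and the thiocarbonyl carbon. C3-N4 drops to a single bond, and S1-C8 drops to a single bond. N4-N5 is drawn double on both sides of the arrow. Nothing breaks outright: each connection drawn in the two reactants is still there in the product.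

The product is a ring of five atoms, which you can trace from C3 through N4, N5, C8 and S1 back to C3. The formal charges of the diazo compound are gone from it. S1 now links the two carbons, and N4 and N5 form the nitrogen bridge on the other side. C3 holds its methyl group, its hydrogen, N4 and S1. C8 holds its methyl group, its cyclopropyl group, N5 and S1, and it bears no hydrogen. Both carbons are drawn as stereocentres.

At the saddle point, the reacting atoms C3, N4, N5, C8 and S1 form a ring of five atoms, and C3-S1 and N5-C8 are the two bonds to follow along the path.

Counted from the complex of the two partners, the energies are electronic, at B3LYP-D3(BJ)/def2-SVP in the gas phase; how far a bond has come is measured by the share made of its change in Wiberg bond order from end to end of the path. The step has a barrier of 7.2 kcal/mol and a reaction energy of -23.1 kcal/mol. The saddle point has C3-S1 at 2.49 Å (bond order 0.31) and N5-C8 at 2.22 Å (bond order 0.31). At the saddle point the two forming bonds have come 31% of their way on the mean; its class, 49 steps computed alike, has a median of 31%, with eight of ten from 27% to 37%: this step lies inside that span. Cut in two at their median reaction energy, -23.1 kcal/mol, these steps part so: the more downhill half has its saddle points at a median of 28%, the other half at 36%: in this class the bonds have come less far at the saddle points of the more downhill steps; this step is of the more downhill half. Three classes, computed alike and ordered by their median reaction energies, each with that median and, behind it, the median of how far the bonds have come at its saddle points: a reduction of a carbonyl group by a borane (hydride from boron to carbon), 143 steps: -41.0 kcal/mol, 31%; this step's class, 49 steps: -23.1 kcal/mol, 31%; an azide-tetrazole ring closure, 385 steps: +0.9 kcal/mol, 36%. A next step of this step's class has 6 points to allow for around the class's median: eight of ten or more of its steps keep within that; less far the more downhill that next step is. For steps of this kind the more reliable ωB97M-V/def2-TZVP puts the reaction energy about 8 kcal/mol lower than B3LYP-D3(BJ)/def2-SVP does, which would make it about -31 kcal/mol for this step. At ωB97M-V/def2-TZVP the median reaction energy for this step's class would be about -31 kcal/mol in place of -23.1 kcal/mol. At ωB97M-V/def2-TZVP the median reaction energy for the azide-tetrazole ring closure would be about -5 kcal/mol in place of +0.9 kcal/mol, so over half of the steps counted for it are downhill, not uphill.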